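`C/[N:7]=[N+:6](\C)[N-:3]c1ccc(F)cc1.FC(F)(F)[C:1]#[CH:2]>>C[N:7]1[N:6](C)[N:3](c2ccc(F)cc2)[C:1](C(F)(F)F)=[CH:2]1`

`C/[N:7]=[N+:6](\C)[N-:3]c1ccc(F)cc1.C[C:1]#[CH:2]>>C[N:7]1[N:6](C)[N:3](c2ccc(F)cc2)[C:1](C)=[CH:2]1`

The two reactions drawn here belong to one class: read from left to right, each is a 1,3-dipolar cycloaddition of an azimine to an alkyne.

The single change between the two reactions lies on the alkyne: the trifluoromethyl member carries a trifluoromethyl group on C1, and the methyl member carries a methyl group on that atom. All other atoms are the same in the two drawings. The azimine, common to both members, is an open chain of three nitrogen atoms. N7 bears a methyl group and is double-bonded to N6. N6 bears another methyl group and a formal positive charge. N3, at the other end of the chain, bears a formal negative charge and a phenyl ring with fluorine para to the nitrogen. The alkyne is terminal: a triple bond joins C1 to C2, and C2 bears hydrogen. In both members, two bonds form, N7-C2 and N3-C1, and no bond breaks. C2-C1 drops to a double bond, and N7-N6 drops to a single bond. The changed group thus stands directly on a reacting atom, C1, which gains the new bond to N3; C2, the neighbouring atom, gains the new bond to N7. Each product is an uncharged ring of five atoms, running N7, N6, N3, C1, C2, with a double bond between the two carbon atoms. The ring nitrogens keep their methyl groups and the fluorinated phenyl ring. C1 of the ring bears trifluoromethyl in the product of the trifluoromethyl member and methyl in the product of the methyl member.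

The geometries come from the gas phase for both media; a barrier means, for both members, the height above the separated molecules; which barrier is the lower is said only for gaps over 1.0 kcal/mol; the kind of energy and the level stay the same throughout: electronic energy, at B3LYP-D3(BJ)/def2-SVP. In the gas phase one finds a barrier of 3.3 kcal/mol for the trifluoromethyl member and of 11.0 kcal/mol for the methyl member, a gap of 7.7 kcal/mol with the trifluoromethyl member as the lower. In a conductor-like polarizable continuum model of toluene the barrier is 4.5 kcal/mol for the trifluoromethyl member and 13.4 kcal/mol for the methyl member; the gap is 8.9 kcal/mol, and the lower barrier is the trifluoromethyl member's. With the change of medium the trifluoromethyl member's barrier moves by +1.2 kcal/mol and the methyl member's by +2.4 kcal/mol; the gap, the methyl member's barrier less the trifluoromethyl member's, goes from +7.7 kcal/mol to +8.9 kcal/mol: a move of 1.2 kcal/mol. Among 532 counted pairs that 359 reactions of the class form, a barrier's move has a median size of 2.0 kcal/mol, a gap's move one of 0.6 kcal/mol, and eight of ten gaps move by no more than 1.2 kcal/mol; of the 355 pairs whose gap is called in the gas phase, the order in the conductor-like model of toluene is the same in 325, the reverse in 2 and too close to call in 28; this pair is one of those counted. Should a further pair of this class come up, what the gap is in the gas phase serves as the estimate in the conductor-like model of toluene, and eight of ten stay within 1.2 kcal/mol of that; a barrier by itself moves by 2.0 kcal/mol in the median, at least twice as far as a gap (0.6 kcal/mol); the 1.2 kcal/mol comes from the spread of the gaps' moves and says nothing of the error of the continuum model. This pair's own move of the gap, 1.2 kcal/mol, lies within the 1.2 kcal/mol that covers eight cases of ten; the order of the two holds, with the trifluoromethyl member the lower in the gas phase as in the conductor-like model of toluene.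

How often such an estimate holds was counted on some computed cases of the class; for further cases it may hold less often.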